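I start with what sits on the reacting atoms of this step: `COC(=O)[C:5](C(C)=O)=[N+:3]=[N-:4].C/[CH:8]=[CH:9]\CC#N>>COC(=O)[C@:5]1(C(C)=O)[N:3]=[N:4][C@@H:8](C)[C@H:9]1CC#N`. C5 is the diazo carbon. It carries an ester group and an acetyl group. N3 is bonded to C5, and N4 is the terminal nitrogen. The alkene is cis. C8 carries a methyl group, and C9 carries a cyanomethyl group. Two bonds form: C5-C9 and N4-C8. C5-N3 drops to a single bond. C9-C8 drops to a single bond. The product ring has five atoms. The step drawn here, read from left to right, is a 1,3-dipolar cycloaddition of a diazo compound to an alkene.

How hard should this be? The forecaster reasoned that the two carbonyl groups would make C5 a poor nucleophile. It expected a price for losing their conjugation with C5 as that carbon becomes tetrahedral. The forecaster judged that the cyano group would act only mildly on the alkene from one carbon away. It concluded that neither partner would be well matched for a fast reaction. The forecaster concluded that all this would push the barrier up. For the overall energy, trading the alkene pi bond and the dipole's pi system for two new sigma bonds should pay. It expected an exothermic step with part of the gain eaten away by the lost conjugation and the new quaternary centre.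

Now I need a number. What follows is electronic energy at ωB97M-V/def2-TZVP on geometries from B3LYP-D3(BJ)/def2-SVP in the gas phase, with each barrier counted from the separated molecules, wherever nothing else is named. The calculation gives a barrier of 23.7 kcal/mol at ωB97M-V/def2-TZVP//B3LYP-D3(BJ)/def2-SVP in the gas phase, in electronic energy, above the separated molecules. On the height of this saddle point, the blind forecast of 24.0 kcal/mol for the barrier in electronic energy above the separated molecules at ωB97M-V/def2-TZVP//B3LYP-D3(BJ)/def2-SVP in the gas phase lies 0.3 kcal/mol over the calculated value and counts as a hit.

Where do I count from? So far, from the separated molecules. The two partners also form a complex. From that minimum I get a barrier of 29.8 kcal/mol at ωB97M-V/def2-TZVP//B3LYP-D3(BJ)/def2-SVP in the gas phase, in electronic energy, above the complex of the two partners. Now the distance between the two zeros. Counted from the complex of the two partners the barrier in electronic energy at B3LYP-D3(BJ)/def2-SVP in the gas phase is 8.9 kcal/mol higher than counted from the separated molecules. The depth of the complex is no sharp number here: in a double-zeta basis close partners borrow each other's basis functions, and that lowers both the complex and the transition state by a few kcal/mol against the separated molecules.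

Next I keep the structures and change the method. Level after level on the same structures (the saddle point and the minima on both sides, from B3LYP-D3(BJ)/def2-SVP), the barrier in electronic energy above the separated molecules in the gas phase reads 18.5 kcal/mol at B3LYP-D3(BJ)/def2-SVP, 16.9 kcal/mol at B3LYP-D3(BJ)/6-31G(d), 22.9 kcal/mol at B3LYP-D3(BJ)/def2-TZVP, 17.9 kcal/mol at PBE0-D3(BJ)/def2-SVP and 23.7 kcal/mol at ωB97M-V/def2-TZVP. I take the basis first. With B3LYP-D3(BJ)/def2-SVP as the reference, B3LYP-D3(BJ)/6-31G(d)//B3LYP-D3(BJ)/def2-SVP gives a barrier, counted from the separated molecules, that is 1.6 kcal/mol lower, in electronic energy in the gas phase. With B3LYP-D3(BJ)/def2-SVP as the reference, B3LYP-D3(BJ)/def2-TZVP//B3LYP-D3(BJ)/def2-SVP gives a barrier, counted from the separated molecules, that is 4.4 kcal/mol higher, in electronic energy in the gas phase. Then the functional. With B3LYP-D3(BJ)/def2-SVP as the reference, PBE0-D3(BJ)/def2-SVP//B3LYP-D3(BJ)/def2-SVP moves the barrier, counted from the separated molecules, by no more than 0.6 kcal/mol, in electronic energy in the gas phase: the two values count as about the same.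

Last, I ask where the step leads. The step shows a -10.6 kcal/mol reaction energy at B3LYP-D3(BJ)/def2-SVP in the gas phase, in electronic energy, between the minima at the two ends of the path. It reaches a -18.0 kcal/mol reaction energy at ωB97M-V/def2-TZVP//B3LYP-D3(BJ)/def2-SVP in the gas phase, in electronic energy, between the minima at the two ends of the path. It releases a -26.9 kcal/mol reaction energy at ωB97M-V/def2-TZVP//B3LYP-D3(BJ)/def2-SVP in the gas phase, in electronic energy, between the separate, relaxed molecules of the two sides. The blind forecast of -18.0 kcal/mol for the reaction energy in electronic energy between the separate, relaxed molecules of the two sides at ωB97M-V/def2-TZVP//B3LYP-D3(BJ)/def2-SVP in the gas phase lies 8.9 kcal/mol over the calculated value.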